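`Fc1ccc(-c2ccc[n:2]c2)cc1.C[C:7](=[O:3])[O:4][OH:8]`

Four bonds have to be made or broken, N2-O8, H8-O3, O8-H8 and O8-O4, in the reaction as drawn: `Fc1ccc(-c2ccc[n:2]c2)cc1.C[C:7](=[O:3])[O:4][OH:8]>>Fc1ccc(-c2ccc[n+:2]([O-:8])c2)cc1.C[C:7]([OH:3])=[O:4]`. As drawn, from left to right, this step is an oxidation of a pyridine at nitrogen to its N-oxide by a peracid.

The first reactant is built on a six-membered ring with one nitrogen, N2, which is bonded to two ring carbons and carries no formal charge. Each of these two neighbours bears a hydrogen. One of them is also bonded to the ring carbon that holds the substituent, a benzene ring joined by a single bond. That benzene ring bears fluorine at the position opposite this link.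

The second reactant is peracetic acid. Its C7 bears a methyl group, is double-bonded to O3 and single-bonded to O4. O4 is bonded to O8, and O8 carries H8, which gives the chain of two oxygens its open end.

O8 leaves O4 and passes to N2: O8-O4 breaks and N2-O8 forms. H8 leaves O8 and passes to O3: O8-H8 breaks and H8-O3 forms. In the same step, C7-O3 drops to a single bond and O4-C7 rises to a double bond.

In the ring product, N2 is bonded to three atoms and bears a positive formal charge, while O8, bonded to N2 alone, bears a negative one. The other product is acetic acid, with O3 as its hydroxyl oxygen and O4 as its carbonyl oxygen.

The structures are the gas-phase ones throughout, and a solvent model is laid on them in single-point calculations; one level serves throughout, B3LYP-D3(BJ)/def2-SVP, and the energies are electronic; barriers are heights above the separated molecules. The barrier of this step is 12.1 kcal/mol in the gas phase, 9.8 kcal/mol in a conductor-like polarizable continuum model of toluene; that makes a shift of -2.3 kcal/mol. Among the steps counted for the class, 57 in all, a median shift of -2.4 kcal/mol is found, and a span of -2.8 kcal/mol to -1.7 kcal/mol for eight of ten; this step is one of the counted; it lies within that span. Turning to a further step of this class, take 2.4 kcal/mol off its barrier in the gas phase to estimate the one in the conductor-like model of toluene; the margin on that is 0.7 kcal/mol, the farthest that the span runs from its median; the margin takes up the spread of the shift: how near a continuum model comes to a real solvent is another matter. On the present step 12.1 kcal/mol less 2.4 kcal/mol comes out at 9.7 kcal/mol, while the conductor-like model of toluene gives 9.8 kcal/mol, a distance of 0.1 kcal/mol, inside the margin; with nothing taken off the gap would be 2.3 kcal/mol.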